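Notes on the drawing: the reactant `O=[c:5]1[o:7][n:1][c:8](-[c:9]2ccco2)[o:3]1` carries a furan ring on C8, bonded through C9, the furan carbon next to the furan oxygen, and C5 carries a carbonyl oxygen outside the ring. The product side holds two molecules, carbon dioxide `O=[C:5]=[O:7]` and the isocyanate `c1co[c:9]([N:1]=[C:8]=[O:3])c1`.

As drawn, from left to right, this step is a loss of carbon dioxide from a dioxazolone to an isocyanate (the Lossen type).

The reactant's ring has five atoms, in the order C5, O7, N1, C8, O3, and O3 closes back onto C5. N1 carries a double bond to C8 as drawn, and none of the reacting atoms bears a hydrogen. C8 has three partners: N1, O3 and C9. On the product side one bond is new, C9-N1. Three bonds are gone: C9-C8, N1-O7 and C5-O3. C9 passes from C8 to N1, taking the furan ring with it. Losing N1-O7 and C5-O3 opens the ring, and C5 leaves with O7 and its carbonyl oxygen as a separate molecule. In that molecule C5-O7 rises to a double bond. In the isocyanate C8-O3 rises to a double bond, and N1 is bonded to C9 and C8, with a chain of two double bonds running from N1 through C8 to O3.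

Both levels are run on one set of geometries, from B3LYP-D3(BJ)/def2-SVP; a reaction energy is the difference between the separate, relaxed molecules of the two sides; electronic energies in the gas phase are used throughout. The reaction energy of this step is -46.3 kcal/mol at B3LYP/def2-SVP, -43.0 kcal/mol at B3LYP-D3(BJ)/def2-SVP; the shift is +3.3 kcal/mol. Over 256 counted steps of this class, the shift has its median at +3.5 kcal/mol; +3.2 kcal/mol to +4.2 kcal/mol holds eight of ten; among those counted, this step lies inside that span. On a further step of the class, the class's rule gives that step's reaction energy at B3LYP-D3(BJ)/def2-SVP as the one at B3LYP/def2-SVP plus 3.5 kcal/mol, allowing 0.7 kcal/mol, as far as that span reaches from the median; the margin is on the shift between the two levels alone, not on how accurate either level is. For this step the rule yields -46.3 kcal/mol plus 3.5 kcal/mol, that is -42.8 kcal/mol, where B3LYP-D3(BJ)/def2-SVP gives -43.0 kcal/mol; the difference, 0.2 kcal/mol, is inside the margin.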